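The forecaster's first thought was for the ends of the two molecules that would have to meet. They stand in this drawing: `CCOC(=O)[C:6]#[N+:5][O-:9].CO[C:3]#[CH:2]>>CCOC(=O)[c:6]1[n:5][o:9][c:3](OC)[cH:2]1`.

The step drawn here, read from left to right, is a 1,3-dipolar cycloaddition of a nitrile oxide to an alkyne.

Partner A is `CCOC(=O)[C:6]#[N+:5][O-:9]`, which bears N5, C6 and O9, and partner B is `[CH:2]#[C:3]OC`, which bears C2 and C3. In partner A, C6 bears the ester group and is triple-bonded to N5, which carries O9. In partner B, C3 bears the methoxy group and C2 is the terminal carbon with its hydrogen. Two bonds form, C6-C2 and O9-C3, and they close a ring of five atoms, with N5 standing between C6 and O9.

What should the two new bonds look like at the transition state? The forecaster reasoned that the ester group would make C6 electrophilic. It reasoned that the lone pair of the methoxy group would push electron density onto C2. The forecaster expected C6-C2 to be well on its way at the transition state and O9-C3 to be still long. It judged that the oxygen end would be the less reactive one.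

Where on the path should the transition state lie? The forecaster expected the forming bonds to stay long and the triple bonds to bend only modestly. It thought the gain from the new ring would come mostly after the barrier. It concluded that the transition state should be early.

How high should the barrier be? The forecaster reasoned that the pairing of the two substituents should lower the electronic barrier. It argued that counting free energy from a complex of the partners should add a penalty for bringing two independent molecules into one rigid cyclic geometry, but it was mistaken to treat them as independent: in the complex they are already together, and only the smaller penalty for making the pair rigid remains.

Now the calculation, and how many stages the path has. The path has a single stage.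

How long are the two forming bonds at the saddle point? The optimised structure has a single imaginary frequency of 368i cm-1. Its carbon-carbon contact comes as a C6-C2 distance of 2.13 Å at the transition state, and the forecast of 2.20 Å for C6-C2 proved 0.07 Å too long, which counts as a hit. At the oxygen end the structure shows an O9-C3 distance of 2.96 Å. The forecast of 2.50 Å for O9-C3 proved 0.46 Å too short. The path closes the ring with a C6-C2 distance of 1.42 Å at the product end of the path and an O9-C3 distance of 1.34 Å.

How far have the bonds come at that point? By bond order is meant the Wiberg bond order in the IAO basis, by charge the IAO charge, at B3LYP-D3(BJ)/def2-SVP. The calculation finds C6-C2 with a bond order of 0.29 at the transition state and O9-C3 with a bond order of 0.10. Among the bonds already present stand N5-O9 with a bond order of 1.45, C6-N5 with a bond order of 2.05 and C2-C3 with a bond order of 2.47. C6-C2 has covered 23% of the way to its product bond order, and O9-C3 has covered 9% of the way to its product bond order. The two forming bonds have made 16% of their change in bond order on average. The blind forecast that the transition state would be early holds: the transition state is early.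

Which orbital pair stands closest, and how much charge has moved? The gap from the HOMO of partner B to the LUMO of partner A at B3LYP-D3(BJ)/def2-SVP, 4.8 eV, is smaller than the gap from the HOMO of partner A to the LUMO of partner B at B3LYP-D3(BJ)/def2-SVP, 9.0 eV. At the saddle point, partner B has given up 0.12 e of charge at the transition state, and partner A has taken up 0.12 e of charge at the transition state.

What does it cost to bring the two molecules into this shape? Here the energies begin, and unless the sentence names something else, read every energy as free energy (harmonic, 1 M) at PBE0-D3(BJ)/def2-TZVP on geometries from B3LYP-D3(BJ)/def2-SVP in the gas phase and every barrier as measured from the complex of the two partners. Partner A takes 13.2 kcal/mol of electronic energy to distort partner A into its transition-state shape at B3LYP-D3(BJ)/def2-SVP in the gas phase. Partner B takes 3.8 kcal/mol of electronic energy to distort partner B into its transition-state shape at B3LYP-D3(BJ)/def2-SVP in the gas phase. Between the two stands an electronic interaction energy of -12.7 kcal/mol between the two distorted partners at the transition state at B3LYP-D3(BJ)/def2-SVP in the gas phase. The 13.2 kcal/mol of electronic energy to distort partner A, the 3.8 kcal/mol of electronic energy to distort partner B and the electronic interaction energy of -12.7 kcal/mol between them add up to the barrier of 4.3 kcal/mol in electronic energy above the separated molecules at B3LYP-D3(BJ)/def2-SVP in the gas phase.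

What lies at the far end of the path? The ring closure comes with a reaction energy that comes to -83.7 kcal/mol between the minima at the two ends of the path, in free energy (harmonic, 1 M) at PBE0-D3(BJ)/def2-TZVP//B3LYP-D3(BJ)/def2-SVP in the gas phase.

How high, then, is the step itself? The calculation arrives at a 13.9 kcal/mol barrier above the complex of the two partners, in free energy (harmonic, 1 M) at PBE0-D3(BJ)/def2-TZVP//B3LYP-D3(BJ)/def2-SVP in the gas phase, and the blind forecast of 18.0 kcal/mol for the barrier in free energy (harmonic, 1 M) above the complex of the two partners at PBE0-D3(BJ)/def2-TZVP//B3LYP-D3(BJ)/def2-SVP in the gas phase proved 4.1 kcal/mol too high.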